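`CO[C:5](=[CH2:2])[C:8](OC)=[CH2:6].CC[CH:1]=[S:9]`

Read the drawing before anything else: a methoxy group sits on C5 and another on C8 of the diene `CO[C:5](=[CH2:2])[C:8](OC)=[CH2:6]`, and these two carbons stand right next to the methylene ends C2 and C6. The thiocarbonyl compound `CC[CH:1]=[S:9]` has an ethyl group and a hydrogen on C1, the carbon doubly bonded to S9. One molecule stands on the product side: `CC[C@H:1]1[CH2:2][C:5](OC)=[C:8](OC)[CH2:6][S:9]1`. The step drawn here, read from left to right, is a hetero-Diels-Alder reaction of a diene with a thiocarbonyl compound.

Left side: two separate molecules, an open-chain diene and a three-carbon compound with sulfur at its end. Right side: a single six-membered ring that holds one sulfur atom and one carbon-carbon double bond, running S9, C1, C2, C5, C8, C6 and back to S9. Two bonds are new. C2-C1 forms, and C6-S9 forms. The diene is symmetric as drawn, so C2 and C6 are alike, and the labels pair C2 with C1 and C6 with S9. No link between two atoms is lost outright. C2-C5 drops to a single bond. C8-C6 drops to a single bond. C1-S9 drops to a single bond. C5-C8 rises to a double bond. C1 is a stereocentre in the product, drawn as a single enantiomer.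

The two reaction energies told here are taken between the separate, relaxed molecules of the two sides, as the product side's energy less the reactant side's; throughout this class two molecules become one; a single level serves throughout, B3LYP-D3(BJ)/def2-SVP in the gas phase, for geometries and harmonic frequencies too; each species counts as an ideal gas at 1 atm, 298.15 K; what is called the entropy term is minus the temperature times the change of entropy: plus where entropy is lost, minus where it is gained. A correction of +16.7 kcal/mol leads from this step's reaction energy of -32.0 kcal/mol in electronic energy to -15.3 kcal/mol in free energy. By itself the entropy term is +13.5 kcal/mol: of two molecules' translation and rotation only one molecule's is left in the product; the remaining +3.2 kcal/mol of the correction comes from zero-point energy and thermal enthalpy. For the 30,148 computed steps of whatever class in which two molecules become one, the largest with 28 non-hydrogen atoms, +18.1 kcal/mol is the median correction, and from +16.0 kcal/mol to +19.8 kcal/mol lie four in five; for a similar step of a class not counted here the rule by the count of molecules says: add 18.1 kcal/mol to its electronic reaction energy; margin 2.1 kcal/mol. That margin comes from the classes counted, most of them cycloadditions, and does not hold for every class: many steps that join two molecules add only about 15 kcal/mol. Narrowed to this class (160 counted steps) the median correction is +17.9 kcal/mol and four in five fall between +16.9 kcal/mol and +18.9 kcal/mol; this step lies under that range. To estimate the reaction energy in free energy of a further step of this class, add 17.9 kcal/mol to its electronic reaction energy and allow a margin of 1.0 kcal/mol, and at least four in five of the counted corrections lie that near the median; the margins told here describe the correction's spread, not the reaction energy's accuracy. Worked on this step, the rule by the count of molecules gives -13.9 kcal/mol; the calculation has -15.3 kcal/mol; the two lie 1.4 kcal/mol apart, inside the count's margin of 2.1 kcal/mol. With the class's median instead, -32.0 kcal/mol plus 17.9 kcal/mol makes -14.1 kcal/mol, 1.2 kcal/mol away from the computed -15.3 kcal/mol, outside the class's margin of 1.0 kcal/mol; of the two the class's rule lands nearer.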